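What changes, atom by atom, between the two sides of this step? Let us take it slowly and read the drawing from left to right: `c1ccc([C:9]#[N+:1][CH2-:7])cc1.c1cc([C:5]#[CH:4])co1>>c1ccc([C:9]2=[N:1][CH2:7][C:5](c3ccoc3)=[CH:4]2)cc1`.

As drawn, from left to right, this step is a 1,3-dipolar cycloaddition of a nitrile ylide to an alkyne.

Begin with the groups on the reacting atoms. In the ylide `[CH2-:7][N+:1]#[C:9]c1ccccc1`, C9 carries a phenyl group and C7 is a methylene end with two hydrogens and the formal negative charge, while N1 holds the formal positive charge. In the alkyne `[CH:4]#[C:5]c1ccoc1`, C4 is the terminal carbon and carries one hydrogen. Its partner C5 carries a furan ring, attached through a ring carbon that has no bond to the ring oxygen.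

The right-hand side is a single molecule, `C1=C(c2ccoc2)CN=C1c1ccccc1`. It is built on a five-membered ring of four carbons and one nitrogen, with the phenyl group and the furan ring as substituents.

Now compare the two sides bond by bond. Two bonds form, C9-C4 and C7-C5, and none breaks. The new bond C9-C4 joins the phenyl-bearing carbon to the hydrogen-bearing end of the alkyne. The new bond C7-C5 joins the methylene end to the furan-bearing carbon. C4-C5, a triple bond on the left, is a double bond on the right. The bond from the phenyl-bearing carbon to nitrogen is triple in the ylide and double in the product. On the product side, N1 and C7 carry no formal charge.

A single level serves throughout, B3LYP-D3(BJ)/def2-SVP in the gas phase, for geometries and harmonic frequencies too; the class is one in which two molecules become one; a reaction energy here is the product side's energy less the reactant side's, taken between the separate, relaxed molecules of the two sides.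

This step's reaction energy: -95.0 kcal/mol in electronic energy, -89.4 kcal/mol with zero-point energy; the correction is +5.6 kcal/mol.

Zero-point energy is what vibrations hold even at absolute zero; one molecule made from two has more vibrations than the two had together.

Across all classes, over 22,029 computed steps in which two molecules become one (none larger than 28 non-hydrogen atoms), the median correction is +4.5 kcal/mol, four in five from +3.4 kcal/mol to +5.6 kcal/mol; without a class to go by, the estimate is the electronic reaction energy plus 4.5 kcal/mol, give or take 1.1 kcal/mol. That count is mostly of cycloadditions, though, and a whole class of any kind can lie outside its margin.

In this one class 296 steps are counted: median correction +5.7 kcal/mol, four fifths of them between +5.4 kcal/mol and +6.4 kcal/mol; this step's own correction lies inside that range.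

For a further step of the class: add 5.7 kcal/mol to its electronic reaction energy to obtain the one with zero-point energy; margin 0.7 kcal/mol, as far as that range reaches from the median; neither margin says how accurate a reaction energy is at this level: each measures the spread of the correction.

This step by the coarser rule: -90.5 kcal/mol, against -89.4 kcal/mol from the calculation, a gap of 1.1 kcal/mol, inside that rule's margin of 1.1 kcal/mol.

With the class's median instead, -95.0 kcal/mol plus 5.7 kcal/mol makes -89.3 kcal/mol, 0.1 kcal/mol away from the computed -89.4 kcal/mol, inside the class's margin of 0.7 kcal/mol; of the two the class's rule lands nearer.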